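At the reactant end of the path no bond has started to change, and the whole step can be read off the drawing: `O=[c:9]1[o:1][c:3](-c2ccccc2)[n:5][n:8]1-c1cc(F)cc(F)c1>>O=[C:9]=[O:1].Fc1cc(F)cc([N-:8][N+:5]#[C:3]c2ccccc2)c1`. The step drawn here, read from left to right, is a loss of carbon dioxide from a 1,3,4-oxadiazol-2(3H)-one to a nitrile imine.

Start with the left side, `O=[c:9]1[o:1][c:3](-c2ccccc2)[n:5][n:8]1-c1cc(F)cc(F)c1`. It is one molecule built around one five-membered ring, and walking round that ring gives C9, O1, C3, N5, N8 and back to C9. C9 is a carbonyl carbon. It carries an oxygen outside the ring and sits between the ring oxygen O1 and the ring nitrogen N8, so three heteroatoms are bonded to it and no carbon group is. C3, the other neighbour of O1, carries a plain phenyl group. Written out with localised bonds, C3-N5 is the double bond of the ring. N5 bears no substituent. N8 bears the aryl group, a phenyl ring with a fluorine on each of the two positions meta to the nitrogen. Neither fluorine stands on a ring atom of the five-membered ring; they belong to the group on N8.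

Now the cuts. Two ring bonds break, C3-O1 and N8-C9, and no new bond forms between atoms that were apart. Those two cuts divide the ring into two pieces. O1 stays on C9, so one piece holds C9, O1 and the carbonyl oxygen, and that is carbon dioxide, `O=[C:9]=[O:1]`. C9-O1 rises to a double bond, and the molecule ends up with two carbon-oxygen double bonds on C9.

The other three ring atoms stay joined as an open chain, with the phenyl group still on C3 and the difluorophenyl group still on N8: `Fc1cc(F)cc([N-:8][N+:5]#[C:3]c2ccccc2)c1`. The nitrogen-nitrogen bond is drawn single on both sides and stays in place. In this product C3-N5 is drawn as a triple bond, N5 carries a formal positive charge and N8 a formal negative charge. One molecule goes in, two come out, and no second reactant takes part. The path joins that one molecule to that pair of molecules.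

Counted from the minimum at the reactant end of the path, the energies are electronic, at B3LYP-D3(BJ)/def2-SVP in the gas phase; how far a bond has come is measured by the share made of its change in Wiberg bond order from end to end of the path. The step has a barrier of 53.0 kcal/mol and a reaction energy of +35.6 kcal/mol. The saddle point has C3-O1 at 2.29 Å (bond order 0.16) and N8-C9 at 1.78 Å (bond order 0.51). There the two breaking bonds have come 70% of their way on the mean; in its class, 44 steps computed alike, the median is 70% and eight of ten lie between 68% and 70%: this step lies at the upper edge of that span, within a point of its end. Up to a reaction energy of +37.1 kcal/mol, their median, these steps make up the less uphill half, with saddle points at a median of 70%; the other half at 70%: within a point of each other: in this class the two halves do not part; this step is of the less uphill half. Over 116 classes computed alike the classes' saddle points lie at a median of 27% in the most downhill third of the classes, by their median reaction energies (-107.7 kcal/mol to -31.9 kcal/mol), of 40% in the middle third and of 51% in the third at the uphill end (-6.0 kcal/mol to +37.8 kcal/mol); this step's class, at +37.1 kcal/mol, stands in the last third; for related steps textbooks know this direction, the more downhill the earlier the saddle point, as the Hammond postulate. Over the steps of this step's class the bond in C3-O1's place is the further along at the saddle point in 98 of every 100, the one in N8-C9's place in 0; in 2 the two are level or no call can be made; in this step C3-O1 is the further along. Eight of ten or more of the steps of this step's class keep within 2 points of its median; allow for as much on a next step of the class.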